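The question is this: when the ketene `O=[C:5]=[C:1](Cl)Cl` meets the alkyne `CC[C:7]#[C:3]COC`, how do the two ways of closing a ring compare at their transition states and in their barriers?

Both paths start from these same two molecules, and they differ in which alkyne carbon goes to which ketene carbon. In the ketene, C5 is the carbonyl carbon and C1 carries the two chlorines. In the alkyne, C7, the lighter-group carbon, carries the ethyl group, and C3, the heavier-group carbon, carries the methoxymethyl group. C1 and C5 are bonded to each other and C7 and C3 are bonded to each other, so these four atoms can close a ring in two ways.

The lighter-group carbon to carbonyl carbon path is drawn as `O=[C:5]=[C:1](Cl)Cl.CC[C:7]#[C:3]COC>>CC[C:7]1=[C:3](COC)[C:1](Cl)(Cl)[C:5]1=O`, and here C1-C3 forms and C5-C7 forms. The heavier-group carbon to carbonyl carbon path is drawn as `O=[C:5]=[C:1](Cl)Cl.CC[C:7]#[C:3]COC>>CC[C:7]1=[C:3](COC)[C:5](=O)[C:1]1(Cl)Cl`, and here C1-C7 forms and C5-C3 forms. On both paths C1-C5 drops to a single bond, and C7-C3 is drawn triple on the left and double on the right. Each product has a four-membered ring that holds a carbonyl group. In `CCC1=C(COC)C(Cl)(Cl)C1=O` the carbonyl carbon is joined to the ring carbon with the ethyl group, and in `CCC1=C(COC)C(=O)C1(Cl)Cl` it is joined to the ring carbon with the methoxymethyl group.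

Three questions are open. How far has each new bond come at each transition state? How high is each barrier? Can one path be named over the other?

For the new bonds, the bond orders are of Wiberg's kind, in the IAO basis, at B3LYP-D3(BJ)/def2-SVP. In the optimised structure of the one path, C1-C3 has covered 9% of the way to its product bond order at the transition state of the lighter-group carbon to carbonyl carbon path, and C5-C7 has covered 49% of the way to its product bond order. In that of the other path, C1-C7 has covered 8% of the way to its product bond order at the transition state of the heavier-group carbon to carbonyl carbon path, and C5-C3 has covered 45% of the way to its product bond order.

Which of the two new bonds has come further on each path? Here the calculation is plain: C5-C7 is further along than C1-C3 at the transition state of the lighter-group carbon to carbonyl carbon path. The same question for the other pair has this answer: at the transition state of the heavier-group carbon to carbonyl carbon path, C1-C7 is less advanced than C5-C3.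

Where do the saddle points lie along their paths? In the computed structures, the transition state is early in both paths. Set side by side, the two paths are about the same in the mean share of their change in bond order that the two forming bonds have made and the synchronicity, all at the transition state.

Now for the heights. Energies are given in electronic energy at ωB97M-V/def2-TZVP//B3LYP-D3(BJ)/def2-SVP in the gas phase and a barrier is counted from the separated molecules, unless something else is named. For the two saddle points, the barrier in electronic energy above the separated molecules at ωB97M-V/def2-TZVP//B3LYP-D3(BJ)/def2-SVP in the gas phase on the lighter-group carbon to carbonyl carbon path, 10.7 kcal/mol, and that on the heavier-group carbon to carbonyl carbon path, 10.0 kcal/mol, are about the same. Put as a gap, the barrier in electronic energy above the separated molecules at ωB97M-V/def2-TZVP//B3LYP-D3(BJ)/def2-SVP in the gas phase of the heavier-group carbon to carbonyl carbon path and that of the lighter-group carbon to carbonyl carbon path lie 0.7 kcal/mol apart, which counts as about the same.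

That leaves the verdict on the two paths: the heavier-group carbon to carbonyl carbon path and the lighter-group carbon to carbonyl carbon path lie too close to name a winner.

What about the two products? The reaction energy in electronic energy between the separate, relaxed molecules of the two sides at ωB97M-V/def2-TZVP//B3LYP-D3(BJ)/def2-SVP in the gas phase on the lighter-group carbon to carbonyl carbon path, -59.3 kcal/mol, and that on the heavier-group carbon to carbonyl carbon path, -59.4 kcal/mol, are about the same.

And how do the barriers look at the level used for the geometries? The barrier in electronic energy above the separated molecules at B3LYP-D3(BJ)/def2-SVP in the gas phase on the lighter-group carbon to carbonyl carbon path, 4.3 kcal/mol, and that on the heavier-group carbon to carbonyl carbon path, 4.4 kcal/mol, are about the same.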